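In the furan `Br[c:1]1[cH:8][cH:6]o[cH:7]1` the reacting carbons C6 and C7 are the two positions next to the ring oxygen, and the bromine sits on C1, the neighbour of C7. In the enal `O=C/[CH:5]=[CH:4]/C(F)(F)F` the double bond C5-C4 carries a formyl group on C5 and a trifluoromethyl group on C4. The bonds C6-C5 and C7-C4 form, which joins the reacting atoms in a ring of six at the transition state, taken here in its endo shape, with the formyl group s-cis to the double bond C5-C4. In the drawn product C8-C1 rises to a double bond that still bears the bromine. C5-C4 drops to a single bond, and the oxygen bridges C6 and C7 in the adduct `O=C[C@@H]1[C@@H](C(F)(F)F)[C@H]2O[C@@H]1C=C2Br`.

From the structures alone, the forecaster reasoned that a furan gives up the special stability of its ring on the way to the adduct. It thought that two new single bonds would repay this loss only in part, so the reaction energy should come out mildly negative, but that inference is mistaken, since a negative reaction energy needs the loss to be more than repaid. The bromine was expected to do nothing helpful for the diene. The forecaster argued that the formyl and trifluoromethyl groups both pull electrons from the alkene, so the barrier should lie below that of a plain alkene. The forecaster judged that the reluctance of the furan would still keep the climb appreciable.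

A convention is needed for the energies: unless something else is named, an energy here is an electronic energy at ωB97M-V/def2-TZVP on geometries from B3LYP-D3(BJ)/def2-SVP in the gas phase, and a barrier is counted from the separated molecules. For the saddle point the calculation finds a barrier in electronic energy above the separated molecules at ωB97M-V/def2-TZVP//B3LYP-D3(BJ)/def2-SVP in the gas phase that comes to 14.0 kcal/mol. On this height, the blind forecast of 20.0 kcal/mol for the barrier in electronic energy above the separated molecules at ωB97M-V/def2-TZVP//B3LYP-D3(BJ)/def2-SVP in the gas phase was 6.0 kcal/mol too high. The adduct is reached with a reaction energy in electronic energy between the separate, relaxed molecules of the two sides at ωB97M-V/def2-TZVP//B3LYP-D3(BJ)/def2-SVP in the gas phase that comes to -17.8 kcal/mol. The blind forecast of -8.0 kcal/mol for the reaction energy in electronic energy between the separate, relaxed molecules of the two sides at ωB97M-V/def2-TZVP//B3LYP-D3(BJ)/def2-SVP in the gas phase was 9.8 kcal/mol too high.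

The same saddle point can be counted from another starting point. The two partners form a complex on their approach, and from it the climb is a barrier in electronic energy above the complex of the two partners at ωB97M-V/def2-TZVP//B3LYP-D3(BJ)/def2-SVP in the gas phase that comes to 18.2 kcal/mol. As for the distance between the two starting points, counted from the complex of the two partners the barrier in electronic energy at B3LYP-D3(BJ)/def2-SVP in the gas phase is 7.0 kcal/mol higher than counted from the separated molecules. Keep basis-set superposition in mind: with a double-zeta basis, partners that sit close use each other's basis functions, so the complex and the saddle point both come out a few kcal/mol too low relative to the separated molecules.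

The method is the other thing that can be varied on fixed structures: keeping the structures of the saddle point and of the minima on both sides as B3LYP-D3(BJ)/def2-SVP gave them, the barrier in electronic energy above the separated molecules in the gas phase is 8.6 kcal/mol at B3LYP-D3(BJ)/def2-SVP, 18.7 kcal/mol at B3LYP/6-31G(d), 5.5 kcal/mol at PBE0-D3(BJ)/def2-SVP, 9.6 kcal/mol at PBE0-D3(BJ)/def2-TZVP and 14.0 kcal/mol at ωB97M-V/def2-TZVP. Two of these changes are also given as shifts. One is this: in electronic energy in the gas phase, the change from B3LYP-D3(BJ)/def2-SVP to B3LYP/6-31G(d)//B3LYP-D3(BJ)/def2-SVP raises the barrier, counted from the separated molecules, by 10.1 kcal/mol. As for the second, in electronic energy in the gas phase, the change from B3LYP-D3(BJ)/def2-SVP to PBE0-D3(BJ)/def2-SVP//B3LYP-D3(BJ)/def2-SVP lowers the barrier, counted from the separated molecules, by 3.1 kcal/mol.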